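Let us start with what the drawing shows. The diene `[CH2:9]=[CH:5]/[CH:2]=[CH:1]\C#N` carries a cyano group on C1, one of its two ends, while the other end, C9, is a plain methylene. The dienophile `[CH2:3]=[CH:4]C=O` carries the aldehyde group on C4, and C3 is its methylene end. C9-C4 forms and C1-C3 forms, so a six-membered ring closes. C9-C5 and C2-C1 each drop to a single bond, C4-C3 drops to a single bond, and C5-C2 rises to a double bond. In the product `N#C[C@@H:1]1[CH:2]=[CH:5][CH2:9][C@H:4](C=O)[CH2:3]1` the cyano carbon and the aldehyde carbon have C3 between them.

What would one expect from this alone? The forecaster reasoned that an acceptor group on each partner should weaken the usual match between diene and dienophile. It also reasoned that this pairing of the ends should be the electronically poorer one, which should add to the barrier. For the reaction energy, the forecaster expected the usual release for a cycloaddition to an unstrained ring. It thought that the conjugation given up by both groups should trim that release.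

Now we need a convention: what follows is electronic energy at ωB97M-V/def2-TZVP on geometries from B3LYP-D3(BJ)/def2-SVP in the gas phase wherever nothing else is named, with each barrier counted from the separated molecules. This step's numbers are for its exo transition state, which lies above the endo one. For the saddle point, whose reacting atoms form a ring of six, the calculation gives a barrier of 24.3 kcal/mol in electronic energy above the separated molecules at ωB97M-V/def2-TZVP//B3LYP-D3(BJ)/def2-SVP in the gas phase. On the height of the climb: the blind forecast of 21.0 kcal/mol for the barrier in electronic energy above the separated molecules at ωB97M-V/def2-TZVP//B3LYP-D3(BJ)/def2-SVP in the gas phase came out 3.3 kcal/mol too low. The product side comes with a reaction energy in electronic energy between the separate, relaxed molecules of the two sides at ωB97M-V/def2-TZVP//B3LYP-D3(BJ)/def2-SVP in the gas phase that comes to -41.3 kcal/mol. The blind forecast of -36.0 kcal/mol for the reaction energy in electronic energy between the separate, relaxed molecules of the two sides at ωB97M-V/def2-TZVP//B3LYP-D3(BJ)/def2-SVP in the gas phase came out 5.3 kcal/mol too high.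

We can now walk through the kinds of energy. As a start, going from electronic energy to electronic energy with zero-point energy at B3LYP-D3(BJ)/def2-SVP in the gas phase raises the barrier, counted from the separated molecules, by 1.9 kcal/mol. Next, going from electronic energy to enthalpy at B3LYP-D3(BJ)/def2-SVP in the gas phase moves the barrier, counted from the separated molecules, by 1.0 kcal/mol, which counts as about the same. The step after that is another matter: going from electronic energy to free energy (harmonic, 1 atm) at B3LYP-D3(BJ)/def2-SVP in the gas phase raises the barrier, counted from the separated molecules, by 15.0 kcal/mol. The treatment after Grimme lets each vibration's entropy lie between that of a harmonic oscillator and that of a free rotor, closer to the rotor the softer the vibration, while zero-point energy and enthalpy stay harmonic. With it, and with the other standard state, we arrive at a barrier of 37.7 kcal/mol in free energy (low modes after Grimme, 1 M) above the separated molecules at ωB97M-V/def2-TZVP//B3LYP-D3(BJ)/def2-SVP in the gas phase.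

What remains is where we start counting. From the other zero we find a barrier of 23.2 kcal/mol in electronic energy above the complex of the two partners at ωB97M-V/def2-TZVP//B3LYP-D3(BJ)/def2-SVP in the gas phase. At the level of the geometries, the barrier in electronic energy at B3LYP-D3(BJ)/def2-SVP in the gas phase counted from the complex of the two partners and that counted from the separated molecules lie 0.8 kcal/mol apart, which counts as about the same. Keep basis-set superposition in mind: with a double-zeta basis, partners that sit close use each other's basis functions, so the complex and the saddle point both come out a few kcal/mol too low relative to the separated molecules.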